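A: Look at what sits on the reacting atoms. In `CC(C)[C:9]1=[CH:3][C:6](=O)[C@H:5]1C` C5 carries a methyl group and a hydrogen, C6 carries the carbonyl oxygen, C3 carries a single hydrogen, and C9 carries the isopropyl group.

B: And the ring?

A: All five reactants are drawn as four-membered rings with one ring double bond and one ketone.

B: Which bonds change?

A: C6-C5 breaks, C9-C5 rises to a double bond, C3-C9 drops to a single bond, and C6-C3 gains double-bond character. The ring opens to a ketene with C6 at its centre, as in `CC(C)[C:9]1=[CH:3][C:6](=O)[C@H:5]1C>>CC(C)/[C:9]([CH:3]=[C:6]=O)=[CH:5]/C`.

B: What varies from member to member?

A: Only the group on C9. That atom is bonded to C5 and to C3, and it lies across the ring from C6. Beside the isopropyl group there are the chloro group in `C[C@@H]1C(=O)C=C1Cl`, the acetoxymethyl group in `CC(=O)OCC1=CC(=O)[C@@H]1C`, the methoxy group in `COC1=CC(=O)[C@@H]1C` and the 2-chlorophenyl group in `C[C@H]1C(=O)C=C1c1ccccc1Cl`.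

B: How do they sort as drawn?

A: By the atom bound to C9. Three groups attach through carbon: isopropyl, acetoxymethyl and 2-chlorophenyl. The methoxy group attaches through oxygen and the chloro group through chlorine. In the acetoxymethyl group the ester oxygen stands one carbon away from C9, and in the 2-chlorophenyl group the chlorine stands on the ring carbon next to the one bound to C9.

B: What would one expect from the structures alone?

A: The forecaster reasoned that the electrons of C6-C5 would drift toward C6 and the carbonyl oxygen and leave C5 electron-poor. A group on C9 that could push density into the new C9-C5 pi bond should then help. The forecaster expected that the methoxy member would have the lowest barrier as the strongest donor. The 2-chlorophenyl member would come second through conjugation with the forming bond. The chloro member would come third, with weak lone-pair donation set against an inductive pull. The isopropyl member would come fourth as the plain alkyl reference. The acetoxymethyl member would come last because its ester oxygen should withdraw inductively and offer no conjugative help.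

B: Then to the energies.

A: Barriers are counted from the reactant at its lowest located minimum; unless something else is named they are given in electronic energy, in the gas phase, at ωB97M-V/def2-TZVP//B3LYP-D3(BJ)/def2-SVP. For the sequence in the calculation: the blind forecast that the barriers would rise in the order the methoxy member, the 2-chlorophenyl member, the chloro member, the isopropyl member and the acetoxymethyl member does not hold: in rising order of the barrier in electronic energy above the reactant at its lowest located minimum at ωB97M-V/def2-TZVP//B3LYP-D3(BJ)/def2-SVP in the gas phase: the chloro member, 30.1 kcal/mol, and the acetoxymethyl member, 30.6 kcal/mol, and the methoxy member, 30.6 kcal/mol, about the same; the 2-chlorophenyl member, 32.4 kcal/mol, and the isopropyl member, 33.0 kcal/mol, about the same. The series covers a range of 2.9 kcal/mol between the lowest and the highest value of the barrier in electronic energy above the reactant at its lowest located minimum at ωB97M-V/def2-TZVP//B3LYP-D3(BJ)/def2-SVP in the gas phase in the series.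

B: Which quantity comes next?

A: The reaction energy. In the calculation, in rising order of the reaction energy in electronic energy between the separate, relaxed molecules of the two sides at ωB97M-V/def2-TZVP//B3LYP-D3(BJ)/def2-SVP in the gas phase: the acetoxymethyl member, -2.3 kcal/mol; the chloro member, -0.8 kcal/mol; the 2-chlorophenyl member, 1.1 kcal/mol, and the isopropyl member, 1.9 kcal/mol, about the same; the methoxy member, 4.8 kcal/mol.

B: Does the reaction energy go along with the barrier here?

A: Among the five members, in four of the six pairs that differ in both, the lower barrier in electronic energy above the reactant at its lowest located minimum at ωB97M-V/def2-TZVP//B3LYP-D3(BJ)/def2-SVP in the gas phase goes with the lower reaction energy between the separate, relaxed molecules of the two sides, in the other two with the higher: the two do not go one way together.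

B: Now the bond that breaks. How long is C6-C5 at the transition state?

A: In the optimised structures, in rising order of the length of C6-C5 at the transition state: the acetoxymethyl member, 2.10 Å, and the isopropyl member, 2.11 Å, and the 2-chlorophenyl member, 2.12 Å, and the chloro member, 2.12 Å, about the same; the methoxy member, 2.16 Å. By bond order is meant the Wiberg bond order in the IAO basis, at B3LYP-D3(BJ)/def2-SVP.

B: How far has C6-C5 come, then?

A: Take the methoxy member. C6-C5 stands at 61% of its change in bond order at the transition state of the methoxy member, and the transition state of the methoxy member is late.

B: And the other four?

A: C6-C5 stands at 58% of its change in bond order at the transition state of the chloro member, and C6-C5 stands at 57% of its change in bond order at the transition state of the acetoxymethyl member. C6-C5 stands at 58% of its change in bond order at the transition state of the isopropyl member, and C6-C5 stands at 59% of its change in bond order at the transition state of the 2-chlorophenyl member. The transition state of the chloro member is central, and the transition state of the acetoxymethyl member is central. The transition state of the isopropyl member is central, and the transition state of the 2-chlorophenyl member is central.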